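`C[SiH:3](C)[CH2:8][C:4](c1cccc(Br)c1)=[O:9]`

Silicon and a carbonyl carbon flank the methylene carbon C8 in the step as drawn, `C[SiH:3](C)[CH2:8][C:4](c1cccc(Br)c1)=[O:9]>>C[SiH:3](C)[O:9][C:4](c1cccc(Br)c1)=[CH2:8]`. As drawn, from left to right, this step is a 1,3-shift of a silyl group from carbon to oxygen.

The reactant, `C[SiH:3](C)[CH2:8][C:4](=[O:9])c1cccc(Br)c1`, is a neutral ketone. Its carbonyl carbon, C4, carries the doubly bonded oxygen O9, the methylene carbon C8 and a benzene ring. That ring holds one bromine atom at a meta position relative to C4, and its other positions carry hydrogen. C8 bears two hydrogens besides its bonds to C4 and to silicon. The silicon atom, Si3, bears two methyl groups and one hydrogen, and its fourth bond goes to C8. O9 is bonded to C4 alone. The four reacting atoms thus form an open chain, Si3, C8, C4, O9, with no bond between its two ends in the reactant.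

Every change lies within that chain. Si3-O9 forms and Si3-C8 breaks. C8-C4 rises to a double bond, and C4-O9 drops to a single bond. The methyl groups, the hydrogen on Si3, the two hydrogens on C8, the bromine and the benzene ring keep all their bonds as drawn. In the product, `[CH2:8]=[C:4]([O:9][SiH:3](C)C)c1cccc(Br)c1`, also neutral, C8 is a terminal methylene carbon, O9 bridges C4 and Si3, and silicon bears oxygen where it bore carbon.

Counted from the reactant at its lowest located minimum: electronic energies, gas phase, geometries from B3LYP-D3(BJ)/def2-SVP throughout. This step's barrier is 32.8 kcal/mol at B3LYP-D3(BJ)/def2-SVP and 31.5 kcal/mol at B3LYP-D3(BJ)/def2-TZVP: it moves by -1.3 kcal/mol. That move has a median of -1.6 kcal/mol in its class (83 steps computed alike) and runs from -2.1 kcal/mol to -1.2 kcal/mol in eight of ten: this step lies inside that span. In eight of ten or more of these steps the class's median, added to the barrier at B3LYP-D3(BJ)/def2-SVP, gave the barrier at B3LYP-D3(BJ)/def2-TZVP to within 0.5 kcal/mol: on a next step of the class computed alike allow for that much. On this step itself 32.8 kcal/mol with the median added gives 31.2 kcal/mol, 0.3 kcal/mol from the 31.5 kcal/mol at B3LYP-D3(BJ)/def2-TZVP: within that allowance; without the median added the miss is 1.3 kcal/mol; this step is one of the 83 steps counted.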